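First sight of the drawing: `CC/[C:6](=[N:5]\C)[C:3](C)=[N+:8]=[N-:2]>>CC[c:6]1[n:5](C)[n:2][n:8][c:3]1C`. The forecaster thought that this open chain would fold onto itself. As drawn, from left to right, this step is a ring closure of an alpha-diazoimine to a 1,2,3-triazole.

I read the atoms before I go on. C6 carries the ethyl group. C6 is doubly bonded to N5. N5 carries a methyl group. C3 carries a methyl group and the diazo group. C3 and C6 are joined by a single bond. The diazo group runs from C3 through N8 to N2, and N2 is its terminal atom. N5-N2 is the one bond that forms. No bond breaks as drawn. The two ends of the new bond belong to one molecule. The product has a five-membered ring. That ring holds two carbons and three nitrogens. In the drawn product C6-C3 gains double-bond character, and N5-C6 and C3-N8 each drop to a single bond.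

Now the forecast, step by step. The forecaster pictured a pericyclic closure of a five-atom, six-electron system. The forecaster reasoned that the two termini would only need to rotate into the same plane and approach. It reasoned that the entropy cost should be small because only a few torsions would be lost. The forecaster judged that the alkyl groups should do little to the delocalized transition state. It expected the closure to be strongly downhill. The forecaster concluded that these features should keep the barrier low. It expected a transition state that would resemble the reactant. It expected N5-N2 to be long there, with the bond only beginning to form. That would make the saddle point early. The forecaster guessed a figure for the barrier and a figure for that distance.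

I turn to the calculation and take one question at a time. The level is ωB97M-V/def2-TZVP//B3LYP-D3(BJ)/def2-SVP in the gas phase and the energies are given in free energy (low modes after Grimme, 1 atm), unless something else is named; a barrier is counted from the reactant at its lowest located minimum. How high is the climb? The calculation gives a barrier in free energy (low modes after Grimme, 1 atm) above the reactant at its lowest located minimum at ωB97M-V/def2-TZVP//B3LYP-D3(BJ)/def2-SVP in the gas phase that comes to 8.7 kcal/mol. The blind forecast of 11.0 kcal/mol for the barrier in free energy (low modes after Grimme, 1 atm) above the reactant at its lowest located minimum at ωB97M-V/def2-TZVP//B3LYP-D3(BJ)/def2-SVP in the gas phase came out 2.3 kcal/mol too high. For the whole step I note a reaction energy in free energy (low modes after Grimme, 1 atm) between the separate, relaxed molecules of the two sides at ωB97M-V/def2-TZVP//B3LYP-D3(BJ)/def2-SVP in the gas phase that comes to -28.3 kcal/mol.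

Now the forming bond. What distance does it have at the saddle point? The optimised structure has N5-N2 measuring 2.37 Å at the transition state. The forecast of 2.05 Å for N5-N2 came out 0.32 Å too short. For scale I set beside it N5-N2 measuring 1.35 Å at the product end of the path.

Next I want the look of the saddle point. Bond orders are Wiberg bond orders in the IAO basis and charges are IAO charges, at B3LYP-D3(BJ)/def2-SVP. The path runs in one stage. I go through the bonds one at a time. The new bond carries an N5-N2 bond order of 0.25 at the transition state. N5-N2 has made 16% of its change in bond order. The bond between the two carbons has a C6-C3 bond order of 1.12. The imine bond shows an N5-C6 bond order of 1.73, and the terminal diazo bond shows an N8-N2 bond order of 2.22. The blind forecast that the transition state would be early holds: the saddle point is early.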